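Student: One saddle point, several barrier values: what do I mean when I say "the barrier" of this step?

Tutor: Let us begin with the bonds that have to be made and broken, and read them off the drawing, `CC(=O)OC[C:1](=[CH2:4])[CH2:9][B-:7](F)(F)[N+:5](C)=[CH2:6]>>CC(=O)OC[C:1]([CH2:4][CH2:6][N:5](C)[B:7](F)F)=[CH2:9]`. C4-C6 forms and C9-B7 breaks. Around them, C1-C9 rises to a double bond, C4-C1 drops to a single bond, and N5-C6 drops to a single bond as well. In the reactant B7 carries a negative formal charge and N5 a positive one; in the product both atoms are drawn uncharged.

As drawn, from left to right, this step is a transfer of the allyl group from boron to the imine carbon within the adduct of an allylborane with an imine, over a ring of six, giving an aminoborane. The atoms C9, C1, C4, C6, N5 and B7 make up that ring. At the saddle point these six atoms stand in a boat.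

Two questions are now open. How high is the climb from the reactant to that saddle point? And how does the number move when the structures stay as they are and only the method for the energy changes?

We start from a convention: here the level is ωB97M-V/def2-TZVP//B3LYP-D3(BJ)/def2-SVP in the gas phase, energies are told in electronic energy and a barrier is measured from the reactant at its lowest located minimum, save where something else is named. Stated that way, the step carries an 18.2 kcal/mol barrier at ωB97M-V/def2-TZVP//B3LYP-D3(BJ)/def2-SVP in the gas phase, in electronic energy, above the reactant at its lowest located minimum.

Now keep the structures and change the method: one set of structures, the saddle point and the minima on both sides as optimised at B3LYP-D3(BJ)/def2-SVP, gives a barrier in electronic energy above the reactant at its lowest located minimum in the gas phase of 13.3 kcal/mol at B3LYP-D3(BJ)/def2-SVP, 12.7 kcal/mol at B3LYP-D3(BJ)/6-31G(d), 15.3 kcal/mol at M06-2X/6-31G(d) and 18.2 kcal/mol at ωB97M-V/def2-TZVP.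

Two of these values can be set directly against the one from the method that produced the geometries. Begin with the pair that shares a functional: from B3LYP-D3(BJ)/def2-SVP to B3LYP-D3(BJ)/6-31G(d)//B3LYP-D3(BJ)/def2-SVP the barrier, counted from the reactant at its lowest located minimum, moves by 0.6 kcal/mol: the two values count as about the same; both barriers are in electronic energy in the gas phase. Then take the pair with two different functionals: from B3LYP-D3(BJ)/def2-SVP to M06-2X/6-31G(d)//B3LYP-D3(BJ)/def2-SVP the barrier, counted from the reactant at its lowest located minimum, rises by 2.0 kcal/mol; both barriers are in electronic energy in the gas phase.

Where does the step lead, once the new carbon-carbon bond stands and the boron has left the allyl carbon?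

The path ends with a reaction energy of -23.7 kcal/mol at B3LYP-D3(BJ)/def2-SVP in the gas phase, in electronic energy, between the minima at the two ends of the path.

The step closes with a reaction energy of -24.5 kcal/mol at ωB97M-V/def2-TZVP//B3LYP-D3(BJ)/def2-SVP in the gas phase, in electronic energy, between the minima at the two ends of the path.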